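Where does the moving atom stand at the saddle point of this step, and what does it cost to get there? The step as drawn: `C[C:2]#[N+:4][N-:8]/[C:5](C)=[C:1](/C1CCC1)[CH3:7]>>C/[CH:2]=[N:4]/[N:8]=[C:5](/C)[C:1](C1CCC1)=[CH2:7]`. As drawn, from left to right, this step is a [1,6] shift of hydrogen from a methyl group, cis to the dipole on the far carbon of the vinyl group, to the nitrile carbon of an N-vinyl nitrile imine, giving an azine. This shift is one of two rival steps of this nitrile imine, and this calculation does not show it to beat the other, ring closure to a 4H-pyrazole.

Begin with the labels. On the left, H7 stands on C7, the methyl carbon attached to C1; on the right, it stands on C2. H7-C7 breaks and H7-C2 forms. The rest of the chain must be redrawn as well: C7-C1 rises to a double bond, C1-C5 drops to a single bond, and C5-N8 rises to a double bond. N4-C2 is triple on the left and double on the right, while N4-N8 is drawn single on both sides. The cyclobutyl group stands on C1, one further methyl group on C5 and another on C2.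

What has to be known about H7 at the saddle point? Its two distances come first. The optimised structure has H7-C2 at 1.39 Å and H7-C7 at 1.33 Å at the transition state. For scale, the reactant has an H7-C7 distance of 1.11 Å at the reactant end of the path, and the product has an H7-C2 distance of 1.11 Å at the product end of the path.

Distances give positions, but how far has each bond changed? Here by bond order is meant the Wiberg bond order in the IAO basis, by charge the IAO charge, at B3LYP-D3(BJ)/def2-SVP. The calculation has H7-C2 with a bond order of 0.42 at the transition state and H7-C7 with a bond order of 0.51. H7-C2 has made 45% of its change in bond order, and H7-C7 has made 47% of its change in bond order. Does either bond to H7 have the edge? H7-C7 and H7-C2 are about equally far along at the transition state, with a synchronicity of 0.98 at the transition state.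

And the redrawn chain? Its carbon bonds stand with C7-C1 with a bond order of 1.27 at the transition state, C5-N8 with a bond order of 1.31 and C1-C5 with a bond order of 1.44. The two bonds at N4 appear as N4-C2 with a bond order of 1.97 and N4-N8 with a bond order of 1.36.

What charge does the moving atom carry on its way? The computed values are 0.13 e on H7 at the reactant end of the path and 0.12 e on H7 at the transition state. The carbon it leaves has -0.39 e on C7 at the reactant end of the path and -0.35 e on C7 at the transition state. The carbon it reaches has -0.03 e on C2 at the reactant end of the path and 0.01 e on C2 at the transition state.

Where does the saddle point lie between the two ends, and does anything interrupt the path? The saddle point is central, and along the path the bonds change in one stage.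

That leaves the cost, and a sceptic asks for the terms of the comparison before any figure. The setting, unless another is named: electronic energy, ωB97M-V/def2-TZVP//B3LYP-D3(BJ)/def2-SVP, the gas phase, with a barrier measured from the minimum at the reactant end of the path. The climb comes out as a barrier of 22.0 kcal/mol in electronic energy above the minimum at the reactant end of the path at ωB97M-V/def2-TZVP//B3LYP-D3(BJ)/def2-SVP in the gas phase. Where does the step end? The calculation closes it with a reaction energy that comes to -31.0 kcal/mol in electronic energy between the minima at the two ends of the path at ωB97M-V/def2-TZVP//B3LYP-D3(BJ)/def2-SVP in the gas phase.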